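Two bonds have to be broken in `C[N:5]1[C:6](=O)[CH2:2][C@H:8]1c1cccc(Cl)c1>>C[N:5]=[C:6]=O.Clc1cccc([CH:8]=[CH2:2])c1`: C2-C6 and C8-N5. As drawn, from left to right, this step is a [2+2] cycloreversion of a beta-lactam to an alkene and an isocyanate. The reactant is a four-membered lactam whose ring runs from N5 through C6 and C2 to C8 and back to N5. N5 is the amide nitrogen and bears a methyl group. C6 is the carbonyl carbon and carries the exocyclic oxygen. C2 is a methylene carbon with two hydrogens. C8 is a stereocentre: it bears one hydrogen and an aryl ring with a chlorine meta to the point of attachment. The ring opens into two separate molecules. In methyl isocyanate, N5-C6 rises to a double bond, and C6 now bears two double bonds, one to N5 and one to oxygen. In the chlorostyrene, C2-C8 rises to a double bond, with C2 as a terminal methylene end and C8 as an alkene carbon that holds the aryl ring and one hydrogen, its stereocentre gone. Geometries from B3LYP-D3(BJ)/def2-SVP; on them electronic energies in the gas phase, barriers from the reactant at its lowest located minimum. Between B3LYP-D3(BJ)/def2-SVP and B3LYP-D3(BJ)/def2-TZVP this step's barrier moves by -4.7 kcal/mol: from 49.3 kcal/mol to 44.6 kcal/mol. The class's own record, 43 steps computed alike: a median move of -4.8 kcal/mol, eight of ten from -5.3 kcal/mol to -4.2 kcal/mol: this step lies inside that span. The rule to carry over to a next step of this class computed alike: barrier at B3LYP-D3(BJ)/def2-SVP plus the class's median gives the barrier at B3LYP-D3(BJ)/def2-TZVP, within 0.6 kcal/mol for eight of ten or more of the steps counted. This step itself: 49.3 kcal/mol at B3LYP-D3(BJ)/def2-SVP against 44.6 kcal/mol at B3LYP-D3(BJ)/def2-TZVP, 4.7 kcal/mol apart; with the median added 44.5 kcal/mol, 0.1 kcal/mol apart: within the allowance. The 43 steps counted include this step. B3LYP-D3(BJ)/def2-TZVP puts this step's barrier too low: on the same geometries ωB97M-V/def2-TZVP gives 54.1 kcal/mol.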